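The bonds that have to be made and the multiple bonds that have to give way are read off the labelled reaction `FC(F)(F)[C:7]#[N+:6][O-:9].CCS(=O)(=O)[C:1]#[N:5]>>CCS(=O)(=O)[c:1]1[o:9][n:6][c:7](C(F)(F)F)[n:5]1`. As drawn, from left to right, this step is a 1,3-dipolar cycloaddition of a nitrile oxide to a cyano group. The new bonds are C7-N5 and O9-C1, each joining an end of one molecule to an end of the other. The nitrile oxide `FC(F)(F)[C:7]#[N+:6][O-:9]` is a chain of three atoms, C7, N6 and O9: C7 is triple-bonded to N6, which carries a formal positive charge, and N6 is singly bonded to O9, which carries a formal negative charge. C7 also bears a trifluoromethyl group. The second reactant `CCS(=O)(=O)[C:1]#[N:5]` holds a cyano group, with C1 triple-bonded to N5, and C1 is attached to the sulfur of an ethylsulfonyl group, in which that sulfur carries two doubly bonded oxygens and an ethyl chain. In the product `CCS(=O)(=O)[c:1]1[o:9][n:6][c:7](C(F)(F)F)[n:5]1`, which carries formal charges on none of its atoms, O9, N6, C7, N5 and C1 make up a ring of five atoms. The C7-N6 triple bond is a double bond there, and the N5-C1 triple bond likewise. Every structure stays as optimised in the gas phase; a solvent model changes the energy alone; the barriers told here are electronic energies, all at B3LYP-D3(BJ)/def2-SVP; each barrier stands above the separated molecules. This step has a barrier of 7.2 kcal/mol in the gas phase and one of 9.0 kcal/mol in a conductor-like polarizable continuum model of toluene: the change of medium shifts the barrier by +1.8 kcal/mol. Looking at all 66 counted steps of this class, a median shift of +2.0 kcal/mol is found, and a span of +1.4 kcal/mol to +2.7 kcal/mol for eight of ten; this step, itself counted, lies within that span. When a further step of the class is taken up, the barrier in the conductor-like model of toluene is estimated as the one in the gas phase plus 2.0 kcal/mol; the margin that goes with the estimate is 0.7 kcal/mol, the span's greatest distance from the median; the margin is as wide as the shift scatters in the class and says nothing of a model's accuracy. This step's barrier by the rule is 7.2 kcal/mol plus 2.0 kcal/mol, which is 9.2 kcal/mol, and the calculation in the conductor-like model of toluene has 9.0 kcal/mol, a distance of 0.2 kcal/mol, inside the margin; with nothing added the gap would be 1.8 kcal/mol.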